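`CC(=O)O[CH2:3][C:1]1([N+:9](=[O:5])[O-:6])CCCCC1`

H3-O6 to make, H3-C3 and C1-N9 to break: where do you find these bonds? In the reaction as drawn: `CC(=O)O[CH2:3][C:1]1([N+:9](=[O:5])[O-:6])CCCCC1>>CC(=O)O[CH:3]=[C:1]1CCCCC1.[N:9](=[O:5])[OH:6]`. As drawn, from left to right, this step is a five-centre loss of nitrous acid from a nitroalkane.

What do you have on the left? One molecule, `CC(=O)O[CH2:3][C:1]1([N+:9](=[O:5])[O-:6])CCCCC1`, an acetate ester with a saturated six-membered carbon ring in its alcohol part. Now find the reacting atoms. C1 is a ring carbon that bears the nitro group through C1-N9, and it has no hydrogen of its own. C3 is the methylene carbon bonded to C1; it carries H3 and a second hydrogen, and the ester oxygen sits on it. Trace a path from H3 to O6 and you pass through H3, C3, C1, N9 and O6, a chain of five atoms as drawn.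

And on the right? Two molecules. One is `CC(=O)O[CH:3]=[C:1]1CCCCC1`, where C3-C1 rises to a double bond that lies outside the ring, and C3 has one hydrogen left. The other is `[O:5]=[N:9][OH:6]`, nitrous acid, which holds N9, O5 and O6. Where has H3 gone? To O6, through the new bond H3-O6. What about the formal charges? On the left, N9 carries a plus charge and O6 a minus charge; on the right, neither atom carries one.

In this class one molecule becomes two; a reaction energy here is the product side's energy less the reactant side's, taken between the separate, relaxed molecules of the two sides; the level is B3LYP-D3(BJ)/def2-SVP in the gas phase, for geometries and harmonic frequencies too; free energies are for ideal gases at 298.15 K, each species at 1 atm. This step's reaction energy: 25.7 kcal/mol in electronic energy, 8.7 kcal/mol in free energy; the correction is -17.0 kcal/mol. The entropy term alone comes to -13.7 kcal/mol: two molecules move and turn freely where one did, and what was vibration is now free motion; beside the entropy term stands -3.3 kcal/mol of zero-point energy and thermal enthalpy. Leaving the class aside and counting all 8,144 computed steps in which one molecule becomes two, none larger than 24 non-hydrogen atoms, the corrections have their median at -15.1 kcal/mol; -17.1 kcal/mol to -13.3 kcal/mol holds four in five; for a step whose class is not counted, that gives: electronic reaction energy less 15.1 kcal/mol, margin 2.0 kcal/mol. The margin is too narrow for some kinds of splitting, though, which take off about 18 kcal/mol. For the 66 steps counted in this class alone the correction has a median of -16.3 kcal/mol and spans -17.2 kcal/mol to -15.7 kcal/mol in four cases of five; this step's own correction lies inside that range. To estimate the reaction energy in free energy of a further step of this class, take 16.3 kcal/mol off its electronic reaction energy and allow 0.9 kcal/mol, as far as that range reaches from the median; a margin here is on the correction alone, not on the reaction energy's own accuracy. Worked on this step, the rule by the count of molecules gives 10.6 kcal/mol; computed: 8.7 kcal/mol; 1.9 kcal/mol apart, inside the count's margin of 2.0 kcal/mol. The class's rule on this step: 25.7 kcal/mol less 16.3 kcal/mol gives 9.4 kcal/mol, 0.7 kcal/mol from the computed 8.7 kcal/mol, inside the class's margin of 0.9 kcal/mol; on this step the class's rule is the closer of the two.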